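Let us put on the board what the forecaster could see, and what not. It could see the two structures, `C[C:5](=O)[NH:9]O[C:7](C)=[CH2:3]` on the left and `C[C:5](=O)[CH2:3][C@:7]1(C)O[NH:9]1` on the right, the bonds that change, and the question. It had no energy, no distance and no bond order from any calculation.

We read the drawing ourselves. The acetyl carbon C5 sits on N9, N9 carries an oxygen, that oxygen is bound to C7, and C7 bears a methyl group and the terminal methylene C3. On the right the acetyl group is attached to C3, and N9, the oxygen and C7 make a three-membered ring. N9-C5 breaks, C5-C3 forms, N9-C7 forms, and C7-C3 drops to a single bond. The reacting atoms C5, N9, C7 and C3 close a ring of four atoms at the saddle point.

Now the forecast. The forecaster reasoned that cleaving an amide bond would be costly. It thought that the oxygen on C7 would add only a little to the nucleophilic character of C3. It expected weak driving force from a product with a small ring that holds nitrogen next to oxygen, so that the reorganisation of the bonds would have to be paid for on the way up. The barrier should accordingly be high, in the forecaster's view. For the geometry, the forecaster assumed that an addition to a carbonyl carbon would reach its saddle point with the incoming carbon still well out, so C5-C3 should be quite extended there. The amide bond N9-C5 was expected to be stretched but not yet cleaved. The forecaster pictured one bond partly gone and the other partly made, with the ring closure expected to trail, and it concluded that the transition state would be central.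

We turn to the calculated geometry and begin with the new carbon-carbon contact. The optimised saddle point has C5-C3 at 1.73 Å at the transition state, and the path ends with C5-C3 at 1.53 Å at the product end of the path. The blind forecast of 2.15 Å for C5-C3 at the transition state is 0.42 Å longer than the calculated value.

Next we ask about the amide bond. It starts with N9-C5 at 1.39 Å at the reactant end of the path and reaches the saddle point with N9-C5 at 1.88 Å at the transition state. On this distance, the forecast of 1.90 Å for N9-C5 is 0.02 Å longer than the calculated value and counts as a hit.

The third contact is the one that closes the small ring. Here we find N9-C7 at 2.01 Å, against N9-C7 at 1.44 Å at the product end of the path.

How far has each bond come? A word on definitions: the bond orders are of Wiberg's kind, in the IAO basis and the charges are IAO charges, at B3LYP-D3(BJ)/def2-SVP. On that measure C5-C3 has covered 68% of the way to its product bond order at the transition state, and N9-C5 has covered 55% of the way to its product bond order. For the ring closure, N9-C7 has covered 25% of the way to its product bond order. The former double bond appears as C7-C3 with a bond order of 1.18. As for the sequence, along the path C5-C3 changes before N9-C7, and the path has a single stage. Averaged over the set, the three forming and breaking bonds have made 49% of their change in bond order on average at the transition state. Regarding where the saddle point lies, the blind forecast that the transition state would be central holds: this is a central transition state.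

The charges we can set down in pairs. C7 goes from a charge of 0.21 e on C7 at the reactant end of the path to a charge of 0.41 e on C7 at the transition state. N9 goes from a charge of -0.19 e on N9 at the reactant end of the path to a charge of -0.33 e on N9 at the transition state.

Only the energies remain, and they need a convention: what follows is electronic energy at ωB97M-V/def2-TZVP on geometries from B3LYP-D3(BJ)/def2-SVP in the gas phase wherever nothing else is named, with each barrier counted from the minimum at the reactant end of the path. Between its two ends the step has a 7.6 kcal/mol reaction energy in electronic energy between the minima at the two ends of the path at ωB97M-V/def2-TZVP//B3LYP-D3(BJ)/def2-SVP in the gas phase. For the height of the climb we write down a barrier of 71.0 kcal/mol in electronic energy above the minimum at the reactant end of the path at B3LYP-D3(BJ)/def2-SVP in the gas phase. A second functional yields a barrier of 71.0 kcal/mol in electronic energy above the minimum at the reactant end of the path at M06-2X/def2-TZVP//B3LYP-D3(BJ)/def2-SVP in the gas phase. The third entry on the board is a barrier of 68.9 kcal/mol in electronic energy above the minimum at the reactant end of the path at ωB97M-V/def2-TZVP//B3LYP-D3(BJ)/def2-SVP in the gas phase. The blind forecast of 42.0 kcal/mol for the barrier in electronic energy above the minimum at the reactant end of the path at ωB97M-V/def2-TZVP//B3LYP-D3(BJ)/def2-SVP in the gas phase lies 26.9 kcal/mol under the calculated value.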